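Start at the reactant end of the path, before any bond has started to change, with the two molecules still separate: `C/[N+:5]([CH2-:9])=[CH:1]/C.C[C:8]#[C:6]Br>>C[N:5]1[CH2:9][C:8](C)=[C:6](Br)[C@H:1]1C`. As drawn, from left to right, this step is a 1,3-dipolar cycloaddition of an azomethine ylide to an alkyne.

Take the ylide as drawn, `[CH2-:9]/[N+:5](C)=[CH:1]\C`. Its three-atom core runs C1, N5, C9. N5 carries the formal positive charge and a methyl group, and it is double-bonded to C1. C1 holds one hydrogen and a methyl group. C9 is an unsubstituted methylene end with two hydrogens and the formal negative charge, joined to N5 by a single bond. The alkyne, `C[C:8]#[C:6]Br`, has a methyl group on C8, a triple bond from C8 to C6, and a bromine on C6. Neither alkyne carbon has a hydrogen.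

Now read across the arrow to `C[C:8]1=[C:6](Br)[C@@H:1](C)[N:5](C)[CH2:9]1`. Two bonds form in the same step. C1-C6 is a new bond between the methyl-bearing end of the ylide and the bromine-bearing alkyne carbon. C9-C8 is a new bond between the methylene end and the methyl-bearing alkyne carbon. That pairing places the bromine next to C1 and the alkyne's methyl group next to C9. The C1-N5 bond drops to a single bond, and the C6-C8 bond drops to a double bond. C9-N5 is drawn as a single bond on both sides of the arrow. No atom leaves either molecule, and the drawn product is neutral, with formal charges on neither N5 nor C9.

The product is a ring of five atoms, one nitrogen and four carbons, running N5, C9, C8, C6, C1 and back to N5. Its one double bond lies between C6 and C8, with the methyl group on C8 and the bromine on C6. N5 holds its methyl group and is bonded to both C1 and C9. C9 is a ring methylene with its two hydrogens. C1 is a stereocentre as drawn, carrying hydrogen, a methyl group, N5 and C6.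

Between these two ends the path passes through a saddle point, where the reacting atoms form a ring of five atoms.

At B3LYP-D3(BJ)/def2-SVP in the gas phase: electronic energies, counted from the complex of the two partners; a bond's progress is the share made of its change in Wiberg bond order between the path's two ends. 5.0 kcal/mol up to the saddle point, -83.9 kcal/mol from end to end of the path. The saddle point has C1-C6 at 2.50 Å (bond order 0.18) and C9-C8 at 2.68 Å (bond order 0.16). The 123 steps of its class, computed alike, have a median of 21% for how far the two forming bonds have come at the saddle point, and eight of ten lie between 15% and 23%; here it is 17% on the mean: this step lies inside that span. Of these steps the half with a reaction energy of -67.2 kcal/mol or under has its saddle points at a median of 19%, the other half at 22%: in this class the bonds have come less far at the saddle points of the more downhill steps; this step is of the more downhill half. Three classes computed alike, in the order of their median reaction energies, each with that median and with the median of how far the bonds have come at its saddle points: this step's class, 123 steps: -67.2 kcal/mol, 21%; a transfer of two hydrogens from formic acid to an imine, drawn as one step, 37 steps: -17.3 kcal/mol, 50%; a four-electron ring opening of a 1-azetine, 284 steps: -6.2 kcal/mol, 46%. Within 6 points of the median of this step's class: there lie eight of ten or more of its steps, and so much a next step of the class has to allow for; less far the more downhill that next step is.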